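`c1coc([C:2](c2ncco2)=[CH:6][CH2:3][N:7]=[N+:8]=[N-:4])n1>>c1coc([C:2](c2ncco2)([N:4]=[N+:8]=[N-:7])[CH:6]=[CH2:3])n1`

`N#C[C:2](C#N)=[CH:6][CH2:3][N:7]=[N+:8]=[N-:4]>>N#C[C:2](C#N)([CH:6]=[CH2:3])[N:4]=[N+:8]=[N-:7]`

Taken from left to right as drawn, the one reaction is a [3,3]-sigmatropic shift of an allylic azide (Winstein rearrangement) and so is the other.

What both reactions share is a chain of six labelled atoms, three carbons and three nitrogens, with one molecule on the left-hand side and one on the right-hand side. On the left-hand side of the oxazol-2-yl member and of the cyano member alike, C3 is a methylene carbon that carries the azide group through N7, with N8 in the middle of that group and N4 at its end; C3 is joined by a single bond to C6, and C6 by a double bond to C2. On the right-hand side the azide group stands on C2, now through N4, with N7 as its end atom, and C6 links C2 to a terminal methylene carbon, C3. The new bond is N4-C2, and N7-C3 is gone. C3-C6 rises to a double bond and C6-C2 drops to a single bond. The two members differ in the pair of groups on C2: two oxazol-2-yl rings, each joined through its carbon between oxygen and nitrogen, in the oxazol-2-yl member, and two cyano groups, each joined through its carbon, in the cyano member. On both sides these groups stand directly on C2, an atom whose bonds change: on the left-hand side at one end of the carbon-carbon double bond, on the right-hand side on the carbon that also bears the azide group through N4.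

Reaction energies are ranked with their signs, the more negative being the lower, and not ranked at 1.0 kcal/mol or less apart; one definition serves both members: right-hand side less left-hand side, taken between the reactant and the product, each at its lowest located minimum; the four reaction energies are electronic energies, computed at B3LYP-D3(BJ)/def2-SVP; structures are not part of the comparison: reactants and products are the gas-phase ones in both media.

The oxazol-2-yl member's reaction energy in the gas phase amounts to 11.5 kcal/mol, the cyano member's to 14.6 kcal/mol: a difference of 3.1 kcal/mol, and the oxazol-2-yl member lies lower.

Taken in a conductor-like polarizable continuum model of acetonitrile, the reaction energy is 11.8 kcal/mol in the oxazol-2-yl member's case and 17.8 kcal/mol in the cyano member's; the difference comes to 6.0 kcal/mol, and the lower value belongs to the oxazol-2-yl member.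

The difference, the cyano member's reaction energy less the oxazol-2-yl member's, is what a formal exchange would cost or give: the cyano member's reaction forwards together with the oxazol-2-yl member's backwards.

As the medium changes, the oxazol-2-yl member's reaction energy shifts by +0.3 kcal/mol, the cyano member's by +3.2 kcal/mol; the difference was +3.1 kcal/mol and becomes +6.0 kcal/mol: a change of 2.9 kcal/mol.

For 71 pairs from 50 reactions of the class, this change of medium shifts a reaction energy by 0.6 kcal/mol and the difference within a pair by 0.6 kcal/mol, median sizes; in eight pairs out of ten the difference changes by at most 1.5 kcal/mol; for the 51 pairs that can be ranked in the gas phase, the ranking in the conductor-like model of acetonitrile is the same in 49, reversed in none and too close to call in 2; this pair was itself counted.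

For a pair of the class that was not counted, no correction is applied: the difference in the gas phase is taken over in the conductor-like model of acetonitrile, and eight times out of ten that misses by 1.5 kcal/mol or less; the lower member stays the lower in 49 of 51 pairs that can be ranked; single reaction energies are shifted no more than differences in this class: 0.6 kcal/mol against 0.6 kcal/mol in the median; the accuracy of the continuum model is not what these counts test.

This pair: a change of 2.9 kcal/mol in the difference, outside the 1.5 kcal/mol that covers eight pairs in ten; the ranking is the same both times: the oxazol-2-yl member lies lower in the gas phase and in the conductor-like model of acetonitrile.

How often such an estimate holds was counted on some computed cases of the class; for further cases it may hold less often.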